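`C[N+:8](C)([CH2:4][CH3:7])[CH-:9][c:1]1ccc(Cl)cc1`

In the reactant, N8 carries a formal positive charge and four carbon substituents: two methyl groups, the ethyl group through C4, and C9. Next to it, C9 carries a formal negative charge, one hydrogen and the para-chlorophenyl group, joined through the ring carbon C1. In the ethyl group, C4 is bound to N8 and C7 is the terminal methyl carbon, with H7 as one of its three hydrogens. The atoms C9, N8, C4 and C7 form a chain, and H7 stands at its end. The step is drawn as `C[N+:8](C)([CH2:4][CH3:7])[CH-:9][c:1]1ccc(Cl)cc1>>[CH2:7]=[CH2:4].C[N:8](C)[CH2:9][c:1]1ccc(Cl)cc1`. The step drawn here, read from left to right, is an alpha',beta elimination of a free ammonium ylide over five centres, the ylide carbon taking the beta hydrogen, giving an alkene and a tertiary amine. Two bonds break, H7-C7 and C4-N8, and H7-C9 forms, while C7-C4 rises to a double bond. What is new in the products is the double bond of ethene, `C=C`, and, in `C[N:8](C)[CH2:9][c:1]1ccc(Cl)cc1`, a neutral N8 with three carbon substituents and a neutral C9 bearing two hydrogens. Electronic energies in the gas phase, barriers from the reactant at its lowest located minimum; both levels on geometries from B3LYP-D3(BJ)/def2-SVP. Between B3LYP/def2-SVP and B3LYP-D3(BJ)/def2-SVP this step's barrier moves by -0.1 kcal/mol: from 8.9 kcal/mol to 8.8 kcal/mol. In its class, 35 steps computed alike, the same change comes to 0.0 kcal/mol in the median and to between -0.2 kcal/mol and +0.6 kcal/mol in eight of ten: this step lies inside that span. In the median the class hardly moves, by 0.0 kcal/mol: what matters is the allowance; on a next step computed alike the B3LYP/def2-SVP barrier and the class's median together estimate the barrier that B3LYP-D3(BJ)/def2-SVP would give, allowance 0.6 kcal/mol: the sum lay that near in eight of ten or more of the steps counted. The bare distance between this step's two barriers is 0.1 kcal/mol; the sum with the median, 8.9 kcal/mol, is 0.1 kcal/mol off, within the allowance. This step is itself among the 35 steps counted. With the geometries unchanged, a better level, ωB97M-V/def2-TZVP, gives this step a barrier of 18.7 kcal/mol.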